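Exam question: which bonds change in the step `C/[N:2]=[CH:6]/[CH:8]=[CH:9]\[O:5][C:7](=O)c1cccc(Cl)c1>>C[N:2](/[CH:6]=[CH:8]\[CH:9]=[O:5])[C:7](=O)c1cccc(Cl)c1`, and what barrier does the calculation give for it?

The bond N2-C7 forms and the bond O5-C7 breaks. As drawn, from left to right, this step is a 1,5-shift of an acyl group from oxygen to nitrogen.

Reactant and product are isomers, with the same atoms on both sides of the arrow. The reactant holds a chain of five heavy atoms in the order N2, C6, C8, C9, O5, with an acyl group on the oxygen end. N2 is an imine nitrogen: it bears a methyl group and is double-bonded to C6. The methyl group and C8 stand trans across that double bond. C6, C8 and C9 each carry one hydrogen. C8 is double-bonded to C9, and C9 bears O5, so O5 is the oxygen of an enol ester. C6 and O5 stand cis across this second double bond. C7 is the carbonyl carbon of the acyl group; beside O5 it bears its carbonyl oxygen and a benzene ring, and the ring has a chlorine meta to the point where C7 is attached.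

Along the chain, N2-C6 drops to a single bond, C6-C8 rises to a double bond, C8-C9 drops to a single bond and C9-O5 rises to a double bond.

New in the product is an amide: N2 now bears the methyl group, C6 and the carbonyl carbon C7. O5 is now the oxygen of an aldehyde group at C9, and N2 and C9 stand cis across the new carbon-carbon double bond.

Electronic energies in the gas phase, barriers from the reactant at its lowest located minimum; both levels on geometries from B3LYP-D3(BJ)/def2-SVP. From B3LYP/def2-SVP to B3LYP-D3(BJ)/def2-SVP this step's barrier goes from 16.8 kcal/mol to 12.1 kcal/mol: by -4.7 kcal/mol. For that change the class's median is -2.5 kcal/mol over 96 steps computed alike; eight of ten lie between -4.8 kcal/mol and -0.6 kcal/mol; this step lies inside that span. The barrier at B3LYP/def2-SVP with the class's median added came within 2.3 kcal/mol of the barrier at B3LYP-D3(BJ)/def2-SVP in eight of ten or more of these steps: allow for as much on a next step of the class. For this step too the sum came within the allowance: 14.3 kcal/mol, 2.2 kcal/mol from its barrier at B3LYP-D3(BJ)/def2-SVP; without the median added the miss is 4.7 kcal/mol; this step is itself among the 96 steps counted.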